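The trifluoromethoxy member runs as `CO[C:9]([O:4][CH2:2][C:1](OC(F)(F)F)=[CH2:7])=[CH2:5]>>CO[C:9](=[O:4])[CH2:5][CH2:7][C:1](OC(F)(F)F)=[CH2:2]`, and the 4-pyridyl member runs as `CO[C:9](=[CH2:5])[O:4][CH2:2][C:1](c1ccncc1)=[CH2:7]>>CO[C:9]([CH2:5][CH2:7][C:1](c1ccncc1)=[CH2:2])=[O:4]`. In both drawings the new bond C5-C7 forms and O4-C2 breaks. C9-O4 rises to a double bond while C5-C9 drops to a single bond, and C2-C1 rises to a double bond while C1-C7 drops to a single bond. At the transition state the reacting atoms form a ring of six atoms, a chair in both members. The two members differ in one group, the one on C1. C1 stands in neither the forming nor the breaking bond. It is bonded to C2, the carbon whose bond to O4 breaks, and to C7, where the new bond to C5 forms. The varied group therefore sits next to both of these carbons.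

The forecaster reasoned that a group at this middle position would act mainly through the partial radical or cationic character developing across C2, C1 and C7 and through its effect on the starting alkene. The 4-pyridyl ring was expected to keep its conjugation at the transition state and, mistakenly, to delocalize that character, which in an allyl unit sits on the end carbons, here C2 and C7, and does not spread into a group on the middle carbon. From the same mistaken picture, the forecaster argued that the trifluoromethoxy group would offer no such delocalization and would disfavour positive character on C1. It reasoned that part of the stabilization from its oxygen in the starting alkene would be lost at the transition state. The forecaster concluded that the 4-pyridyl member would have the lower barrier, and it guessed the size of the gap as well.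

What follows is electronic energy at ωB97M-V/def2-TZVP on geometries from B3LYP-D3(BJ)/def2-SVP in the gas phase, with each barrier counted from the reactant at its lowest located minimum, wherever nothing else is named. On the direction of the difference, the blind forecast that the 4-pyridyl member would have the lower barrier holds: the barrier in electronic energy above the reactant at its lowest located minimum at ωB97M-V/def2-TZVP//B3LYP-D3(BJ)/def2-SVP in the gas phase for the 4-pyridyl member, 23.9 kcal/mol, is lower than that for the trifluoromethoxy member, 26.0 kcal/mol. As for the size, the blind forecast of 2.0 kcal/mol for the gap by which the 4-pyridyl member would lie below the other, both barriers taken in electronic energy above the reactant at its lowest located minimum at ωB97M-V/def2-TZVP//B3LYP-D3(BJ)/def2-SVP in the gas phase, came out 0.1 kcal/mol too small, which counts as a hit. With the group on C1 exchanged, the barrier in electronic energy above the reactant at its lowest located minimum at ωB97M-V/def2-TZVP//B3LYP-D3(BJ)/def2-SVP in the gas phase of the trifluoromethoxy member lies 2.1 kcal/mol above that of the 4-pyridyl member. For comparison, the barrier in electronic energy above the reactant at its lowest located minimum at B3LYP-D3(BJ)/def2-SVP in the gas phase for the trifluoromethoxy member, 22.0 kcal/mol, is higher than that for the 4-pyridyl member, 20.5 kcal/mol.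

The two transition states can now be taken bond by bond. For how far each bond has come, the bond orders are of Wiberg's kind, in the IAO basis, at B3LYP-D3(BJ)/def2-SVP. The breaking bond O4-C2 is the one to look at now, and in the optimised structures O4-C2 at the transition state of the trifluoromethoxy member, 1.82 Å, is longer than that bond at the transition state of the 4-pyridyl member, 1.77 Å. At the other end of the ring, C5-C7 at the transition state of the trifluoromethoxy member, 2.40 Å, is longer than that bond at the transition state of the 4-pyridyl member, 2.33 Å. For the progress of the two bonds, the mean share of their change in bond order that the two forming and breaking bonds have made at the transition state of the 4-pyridyl member, 36%, and that at the transition state of the trifluoromethoxy member, 36%, are about the same. Within one of the two structures, at the transition state of the trifluoromethoxy member, O4-C2 is further along than C5-C7. The evenness of the change is given by the synchronicity, and the synchronicity at the transition state of the trifluoromethoxy member, 0.77, is smaller than that at the transition state of the 4-pyridyl member, 0.88. On the position along the path, the transition state is early in both members. For the finished step, the reaction energy in electronic energy between the reactant and the product, each at its lowest located minimum at ωB97M-V/def2-TZVP//B3LYP-D3(BJ)/def2-SVP in the gas phase for the 4-pyridyl member, -37.2 kcal/mol, is higher than that for the trifluoromethoxy member, -39.1 kcal/mol.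

Does the barrier go along with the C5-C7 distance at the transition state?

In this pair the lower barrier in electronic energy above the reactant at its lowest located minimum at ωB97M-V/def2-TZVP//B3LYP-D3(BJ)/def2-SVP in the gas phase goes with the shorter C5-C7 distance at the transition state.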